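Look first at the groups on and next to the reacting atoms in `Cc1cccc[c:7]1[O:9]/[C:3](C)=[N:1]/C>>Cc1cccc[c:7]1[N:1](C)[C:3](C)=[O:9]`. As drawn, from left to right, this step is a Chapman rearrangement. What sits at C7? It is a carbon of a benzene ring, bound to O9, and the ring carbon next to it carries a methyl group. What sits at C3? A methyl group, and C3 is bound to O9 by a single bond and to N1 by a double bond. N1 carries a methyl group of its own. You can name the reactant `C/[N:1]=[C:3](\C)[O:9][c:7]1ccccc1C` an aryl imidate, with O9 linking the ring to C3. And the product `C[C:3](=[O:9])[N:1](C)[c:7]1ccccc1C`? It is an amide: N1 holds C7, C3 and its methyl group, and O9 is bound to C3 alone. Which bonds change between the two drawings? C7-O9 breaks and C7-N1 forms. O9-C3 rises to a double bond, and C3-N1 drops to a single bond. No structure was relaxed in a solvent model: each such model acts on the gas-phase geometries as they are; a barrier is counted from the reactant at its lowest located minimum; barriers are told in electronic energy, at B3LYP-D3(BJ)/def2-SVP. For this step a barrier of 41.5 kcal/mol in the gas phase stands beside one of 39.8 kcal/mol in a conductor-like polarizable continuum model of acetonitrile: the change of medium shifts the barrier by -1.7 kcal/mol. In the class as counted, 151 steps, this change of medium moves the barrier by -2.1 kcal/mol in the median; -3.5 kcal/mol to -1.1 kcal/mol covers eight of ten steps; this step belongs to those counted and lies within that span. For a further step that belongs to this class, the class's rule gives that step's barrier in the conductor-like model of acetonitrile as the one in the gas phase less 2.1 kcal/mol, the margin being 1.4 kcal/mol, the farthest that the span runs from its median; the margin takes up the spread of the shift: how near a continuum model comes to a real solvent is another matter; the margin of this class is larger than half of its median shift (1.4 kcal/mol against 2.1 kcal/mol): in eight of ten counted steps the barrier shifts the same way, by -3.5 kcal/mol at one end and -1.1 kcal/mol at the other. This step's barrier by the rule is 41.5 kcal/mol less 2.1 kcal/mol, which is 39.4 kcal/mol; computed in the conductor-like model of acetonitrile, the barrier is 39.8 kcal/mol, so that 0.4 kcal/mol lies between the two, inside the margin; had nothing been taken off, 1.7 kcal/mol would lie between the two.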